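Notes to self on the fragmentation of `CN(C)NC(N)=O`. On seeing the structures, the forecaster thought of a retro-ene-like process that would behave as a hydride shift coupled to cleavage of the urea nitrogen-carbon bond.

What the drawing says: `C[N:5]([NH:2][C:4](N)=O)[CH3:3]>>[H]/[N:2]=[N+:5](/C)[CH2-:3].N[CH:4]=O`. H3 sits on the methyl carbon C3. The C3-H3 bond breaks, the C4-H3 bond forms, and the N2-C4 bond breaks. The reacting atoms C3, N5, N2, C4 and H3 make a ring of five atoms at the transition state. One product is `NC=O`. The other is `[H]/[N:2]=[N+:5](\[CH2-:3])C`, drawn with a formal positive charge on N5 and a formal negative charge on C3.

The reasoning of the forecast, kept short. The forecaster reasoned that the charge separation in the dipole product should make the step costly in energy. It reasoned that nothing beyond the neighbouring cationic nitrogen would stabilise the carbanion developing at C3 (mistakenly, since in the dipole the negative charge is also delocalised onto N2), and that N2 would give up its conjugation with the carbonyl group. The forecaster judged that C4 would be a poor acceptor for the hydrogen while flanked by two nitrogen lone pairs, so the nitrogen-carbon cleavage was expected to go a long way before the hydrogen could move. The forecaster held that the amino group on C4 and the lone pair on N5 would help without taking much off the cost. From all this the forecaster expected a large barrier, and it expected a late transition state that would look like the products. For the hydrogen in flight, the forecaster inferred that late character should mean a stretched C3-H3 and an already fairly short C4-H3, with the forming bond expected to be slightly the shorter of the two. It also thought that the bent transfer in the five-membered ring would push both distances above those of a linear transfer.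

Now the calculation, geometry to begin with. The saddle point has C4-H3 at 1.41 Å and C3-H3 at 1.39 Å and N2-C4 at 2.22 Å at the transition state. For reference, the calculation gives a C3-H3 distance of 1.11 Å at the reactant end of the path and an N2-C4 distance of 1.39 Å. The hydrogen motion shows up in a single imaginary frequency of 1345i cm-1. On the make-up of that mode, C4-H3 makes up 56% of the stretching of the three forming and breaking bonds in the imaginary mode, and C3-H3 makes up 44% of the stretching of the three forming and breaking bonds in the imaginary mode.

A convention for what comes next: by bond order is meant the Wiberg bond order in the IAO basis, by charge the IAO charge, at B3LYP-D3(BJ)/def2-SVP. By that measure C4-H3 has covered 51% of the way to its product bond order at the transition state, and C3-H3 has covered 50% of the way to its product bond order. For the nitrogen-carbon cleavage, N2-C4 has covered 71% of the way to its product bond order. Averaged, the three forming and breaking bonds have made 57% of their change in bond order on average. The calculation also gives a synchronicity of 0.88 at the transition state, and the path runs in one stage.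

Energies. The convention: the level is ωB97M-V/def2-TZVP//B3LYP-D3(BJ)/def2-SVP in the gas phase and the energies are given in electronic energy, unless something else is named; a barrier is counted from the minimum at the reactant end of the path. The calculation gives a barrier of 72.7 kcal/mol in electronic energy above the minimum at the reactant end of the path at ωB97M-V/def2-TZVP//B3LYP-D3(BJ)/def2-SVP in the gas phase. Across the path it gives a reaction energy of 40.1 kcal/mol in electronic energy between the minima at the two ends of the path at ωB97M-V/def2-TZVP//B3LYP-D3(BJ)/def2-SVP in the gas phase. As a check across functionals, on this one geometry the barrier in electronic energy above the minimum at the reactant end of the path in the gas phase comes to 68.3 kcal/mol at B3LYP-D3(BJ)/def2-SVP, 73.9 kcal/mol at M06-2X/def2-TZVP and 72.7 kcal/mol at ωB97M-V/def2-TZVP.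

Verdicts, item by item. On the height: the blind forecast of 57.0 kcal/mol for the barrier in electronic energy above the minimum at the reactant end of the path at ωB97M-V/def2-TZVP//B3LYP-D3(BJ)/def2-SVP in the gas phase came out 15.7 kcal/mol too low. On the position along the path: the blind forecast that the transition state would be late does not hold: this is a central transition state. On the forming bond to hydrogen: the blind forecast of 1.36 Å for C4-H3 at the transition state came out 0.05 Å too short, which counts as a hit. On the breaking bond to hydrogen: the forecast of 1.40 Å for C3-H3 came out 0.01 Å too long, which counts as a hit.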